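Student: In `C[C:7](=O)[N:4](C)/[C:9](C)=[N:1]/CC#N>>C[C:7](=O)[N:1](CC#N)/[C:9](C)=[N:4]/C`, which bonds have to be made and broken, and how far does the barrier of this step move between two kinds of calculation?

Tutor: The bond C7-N1 has to be made and the bond C7-N4 has to be broken. As drawn, from left to right, this step is a 1,3-shift of an acyl group between the two nitrogens of an amidine. Let us read the reactant from its left end. C7 is a carbonyl carbon: it carries a methyl group, a double bond to its oxygen and a single bond to N4, and those three neighbours are all that it bears. N4 is a nitrogen with three single bonds: one to C7, one to a methyl group and one to C9. C9 is the amidine carbon; it carries a methyl group of its own, the single bond to N4 and a double bond to N1. N1 has two neighbours in the reactant, C9 and the methylene carbon of a cyanomethyl group. The two nitrogens carry different groups, a methyl group on N4 and a cyanomethyl group on N1. The molecule is neutral, no atom in it carries a formal charge, and neither side of the reaction contains a ring. The acetyl unit, C7 with its methyl group and its oxygen, stays intact and changes its nitrogen. In the product C7 stands on N1, and C9-N1 drops to a single bond, so N1 now bears C7, C9 and the cyanomethyl group. N4-C9 rises to a double bond, and N4 now bears C9 and its methyl group. The methyl group on C9 and the cyano group take no part in the bond changes.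

Gas phase, electronic energies, barriers from the reactant at its lowest located minimum; the geometries come from B3LYP-D3(BJ)/def2-SVP. 28.9 kcal/mol at B3LYP/def2-SVP, 29.2 kcal/mol at B3LYP-D3(BJ)/def2-SVP: this step's barrier moves by +0.3 kcal/mol between the two. That move has a median of +0.1 kcal/mol in its class (49 steps computed alike) and runs from -0.8 kcal/mol to +0.8 kcal/mol in eight of ten: this step lies inside that span. The class's median move, +0.1 kcal/mol, is small: what counts on a next step of this class computed alike is the allowance: the barrier at B3LYP/def2-SVP with the median added came within 0.9 kcal/mol of the barrier at B3LYP-D3(BJ)/def2-SVP in eight of ten or more of these steps. For this step too the sum came within the allowance: 29.0 kcal/mol, 0.2 kcal/mol from its barrier at B3LYP-D3(BJ)/def2-SVP; without the median added the miss is 0.3 kcal/mol; this step is itself among the 49 steps counted.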